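`COC[C:2](=[O:9])[N:3](C)[Si:4](C)(C)C>>COC/[C:2]([O:9][Si:4](C)(C)C)=[N:3]\C`

`C[N:3]([C:2](C(F)F)=[O:9])[Si:4](C)(C)C>>C/[N:3]=[C:2](\C(F)F)[O:9][Si:4](C)(C)C`

As drawn, from left to right, either reaction is a 1,3-shift of a silyl group from nitrogen to oxygen.

The one change between the two structures is the group on C2: the methoxymethyl member carries a methylene carbon bearing a methoxy group there, the difluoromethyl member a carbon bearing two fluorine atoms and one hydrogen. Everything else in the two reactants is the same. Each reactant is an amide: C2 is the carbonyl carbon, double-bonded to O9 and single-bonded to N3, and N3 carries a methyl group and a trimethylsilyl group, attached through Si4. In both reactions the new bond is Si4-O9, and Si4-N3 breaks. The silicon atom keeps its three methyl groups. In the same step, N3-C2 rises to a double bond and C2-O9 drops to a single bond. C2 keeps its three neighbours, and neither the forming bond nor the breaking bond ends on it. The varied group stands on the middle atom of the chain N3, C2, O9, directly next to both atoms that exchange the silicon. Each product is a trimethylsilyl imidate: O9 carries the trimethylsilyl group, N3 carries its methyl group, and the varied group remains on C2.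

Every barrier below is computed at B3LYP-D3(BJ)/def2-SVP in the gas phase; no lower barrier is named where the two lie within 1.0 kcal/mol; either member's barrier starts from the reactant at its lowest located minimum; no structure is optimised anew for the other kind of energy: geometries and harmonic frequencies are those of B3LYP-D3(BJ)/def2-SVP; zero-point-corrected means that the zero-point energy of the harmonic vibrations is added to the electronic energy. In electronic energy the barrier is 17.9 kcal/mol for the methoxymethyl member and 20.5 kcal/mol for the difluoromethyl member; the gap is 2.6 kcal/mol, and the lower barrier is the methoxymethyl member's. The barriers in the zero-point-corrected energy are 17.2 kcal/mol for the methoxymethyl member and 19.6 kcal/mol for the difluoromethyl member: the two lie 2.4 kcal/mol apart, and the methoxymethyl member has the lower barrier. The barriers move by -0.7 kcal/mol for the methoxymethyl member and by -0.9 kcal/mol for the difluoromethyl member between electronic energy and the zero-point-corrected energy: the gap (the difluoromethyl member's barrier less the methoxymethyl member's) goes from +2.6 kcal/mol to +2.4 kcal/mol and so moves by 0.2 kcal/mol. With 244 pairs of 171 reactions of this class counted, the median size of a barrier's move is 0.5 kcal/mol, that of a gap's move 0.2 kcal/mol; 0.3 kcal/mol or less holds for eight of ten gaps; the order that is called in electronic energy, in 162 pairs, stands in the zero-point-corrected energy in 151, is turned round in none and is too close to call in 11; the count holds this pair too. Should a further pair of this class come up, the gap in electronic energy carries over to the zero-point-corrected energy as it is, within 0.3 kcal/mol in eight cases of ten; the barriers themselves move at least twice as far: 0.5 kcal/mol in the median against 0.2 kcal/mol; none of these numbers says how accurate the harmonic treatment is. For this pair the gap's move is 0.2 kcal/mol: within the 0.3 kcal/mol of eight in ten; and the order stands: the lower barrier is the methoxymethyl member's in electronic energy and in the zero-point-corrected energy.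

How often such an estimate holds was counted on some computed cases of the class; for further cases it may hold less often.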